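`C[N+:6](=[CH2:5])[N-:7]C(=O)C(F)(F)F.C1CC1[CH:4]=[CH2:9]>>C[N:6]1[CH2:5][CH2:9][C@H:4](C2CC2)[N:7]1C(=O)C(F)(F)F`

`C[N+:6](=[CH2:5])[N-:7]C(=O)C(F)(F)F.COC(=O)O[CH:4]=[CH2:9]>>COC(=O)O[C@H:4]1[N:7](C(=O)C(F)(F)F)[N:6](C)[CH2:5][CH2:9]1`

The pair shown is made of two reactions of a single class: each time, from left to right as drawn, a 1,3-dipolar cycloaddition of an azomethine imine to an alkene.

The single change between the two structures is the group on C4: the cyclopropyl member carries a cyclopropyl group there, the methoxycarbonyloxy member a methoxycarbonyloxy group. The left-hand side of each reaction holds two separate molecules. One, common to both members, is the azomethine imine: the methylene carbon C5 is double-bonded to N6, N6 bears a methyl group and a positive formal charge, and N7, bonded to N6, bears a trifluoroacetyl group and a negative formal charge. The other is an alkene with a double bond between C4 and the terminal methylene carbon C9. The right-hand side of each reaction holds one neutral molecule. This molecule contains a five-membered ring with two adjacent nitrogen atoms. The ring runs from N6 through C5, C9, C4 and N7 back to N6. The right-hand side has two bonds that the left-hand side lacks: C5-C9 and N7-C4. C5-N6 drops to a single bond, C9-C4 drops to a single bond, and both formal charges are gone. The changed group stands on C4 on both sides, directly on an atom whose bonds change. On the left, C4 is an alkene carbon; on the right, it is a ring carbon bonded to N7, C9, a hydrogen atom and the group. The atom of the group attached to C4 is a ring carbon in the cyclopropyl member. In the methoxycarbonyloxy member it is an oxygen atom, with the carbonyl carbon and the methoxy group further off.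

A difference of 1.0 kcal/mol or less is too close to call; above that, the lower reaction energy is the more negative or less positive one; the four reaction energies are electronic energies, computed at B3LYP-D3(BJ)/def2-SVP; one definition serves both members: right-hand side less left-hand side, taken between the separate, relaxed molecules of the two sides; in the solvent model no structure is relaxed again: reactants and products stand as optimised in the gas phase. The reaction energies in the gas phase are -44.9 kcal/mol (the cyclopropyl member) and -47.3 kcal/mol (the methoxycarbonyloxy member), so that the methoxycarbonyloxy member lies 2.4 kcal/mol lower. The cyclopropyl member's reaction energy in a conductor-like polarizable continuum model of acetonitrile amounts to -40.6 kcal/mol, the methoxycarbonyloxy member's to -42.9 kcal/mol; the difference comes to 2.3 kcal/mol, and the lower value belongs to the methoxycarbonyloxy member. The difference, the methoxycarbonyloxy member's reaction energy less the cyclopropyl member's, is what a formal exchange would cost or give: the methoxycarbonyloxy member's reaction forwards together with the cyclopropyl member's backwards. The shifts from the gas phase to the conductor-like model of acetonitrile are +4.3 kcal/mol (the cyclopropyl member) and +4.4 kcal/mol (the methoxycarbonyloxy member); the difference reads -2.4 kcal/mol in the gas phase and -2.3 kcal/mol in the conductor-like model of acetonitrile and so changes by 0.1 kcal/mol. Within the class (288 counted pairs from 303 reactions), a pair's difference changes by a median of 0.8 kcal/mol, against 5.5 kcal/mol for a reaction energy alone, both as sizes; in eight pairs out of ten the change is 1.6 kcal/mol or less; 200 pairs can be ranked in the gas phase, and in the conductor-like model of acetonitrile the ranking is unchanged in 165, reversed in 3 and lost, as too close, in 32; this pair is one of the pairs counted for the class. In the case of one more pair from this class, the difference in the gas phase is kept as the estimate in the conductor-like model of acetonitrile, with 1.6 kcal/mol either way covering eight cases out of ten; of the 200 ranked pairs the ranking survives in 165; a difference changes by 0.8 kcal/mol in the median, a reaction energy on its own shifts by 5.5 kcal/mol: at least twice as much; the accuracy of the continuum model is not what these counts test. Carried over unchanged, this pair's difference would be off by 0.1 kcal/mol, within the 1.6 kcal/mol allowed; the methoxycarbonyloxy member stays the lower member, in the gas phase and in the conductor-like model of acetonitrile.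

How often such an estimate holds was counted on some computed cases of the class; for further cases it may hold less often.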